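Let us put the step on the board: `C[C:6](=[CH2:9])[C-:7](c1ccc(Br)cc1)[N+:2](C)=[CH2:8]>>C[C:6]1=[C:7](c2ccc(Br)cc2)[N:2](C)[CH2:8][CH2:9]1`. One bond has to be made: C8-C9 forms between the two methylene ends. Nothing is cut outright, yet the drawing changes around that new bond: N2-C8 drops to a single bond, C6-C9 drops to a single bond, and C7-C6 rises to a double bond. The drawn charges go too: on the left C7 carries the minus and N2 the plus, and the right side carries no formal charge. The bromophenyl group stays on C7, one methyl group stays on N2 and the other stays on C6. The product as drawn holds a five-membered ring.

The step drawn here, read from left to right, is a 1,5-electrocyclisation of a C-vinyl azomethine ylide.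

What stands open for us? How high is the saddle point above the reactant? Does that height stay put when we change the kind of energy we quote? What do other levels make of the same structures, what does a continuum solvent do, and where does the step end?

Before any number we fix our convention: unless something else is named, barriers are counted from the reactant at its lowest located minimum and given in electronic energy, in the gas phase, at ωB97M-V/def2-TZVP//B3LYP-D3(BJ)/def2-SVP. For our saddle point the calculation gives a barrier that comes to 9.9 kcal/mol above the reactant at its lowest located minimum, in electronic energy at ωB97M-V/def2-TZVP//B3LYP-D3(BJ)/def2-SVP in the gas phase.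

Now we walk through the kinds of energy, starting from that bare electronic value. Zero-point energy is the next stop, with a barrier that comes to 9.8 kcal/mol above the reactant at its lowest located minimum, in electronic energy with zero-point energy at ωB97M-V/def2-TZVP//B3LYP-D3(BJ)/def2-SVP in the gas phase. Enthalpy comes after it, as a barrier that comes to 9.5 kcal/mol above the reactant at its lowest located minimum, in enthalpy at ωB97M-V/def2-TZVP//B3LYP-D3(BJ)/def2-SVP in the gas phase. Free energy in the harmonic treatment brings us to a barrier that comes to 9.8 kcal/mol above the reactant at its lowest located minimum, in free energy (harmonic, 1 atm) at ωB97M-V/def2-TZVP//B3LYP-D3(BJ)/def2-SVP in the gas phase. The treatment of low modes after Grimme places each vibration's entropy between that of a harmonic oscillator and that of a free rotor, the softer the vibration the closer to the rotor, while zero-point energy and enthalpy stay harmonic. That treatment yields a barrier that comes to 10.1 kcal/mol above the reactant at its lowest located minimum, in free energy (low modes after Grimme, 1 atm) at ωB97M-V/def2-TZVP//B3LYP-D3(BJ)/def2-SVP in the gas phase. The standard state comes last, and the harmonic treatment stands at a barrier that comes to 9.8 kcal/mol above the reactant at its lowest located minimum, in free energy (harmonic, 1 M) at ωB97M-V/def2-TZVP//B3LYP-D3(BJ)/def2-SVP in the gas phase. The treatment after Grimme stands at a barrier that comes to 10.1 kcal/mol above the reactant at its lowest located minimum, in free energy (low modes after Grimme, 1 M) at ωB97M-V/def2-TZVP//B3LYP-D3(BJ)/def2-SVP in the gas phase.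

Now we hold the geometries still and ask the other levels. One set of structures, the saddle point and the minima on both sides as optimised at B3LYP-D3(BJ)/def2-SVP, gives a barrier in electronic energy above the reactant at its lowest located minimum in the gas phase of 11.1 kcal/mol at B3LYP-D3(BJ)/def2-SVP, 11.3 kcal/mol at B3LYP/6-31G(d), 11.5 kcal/mol at B3LYP-D3(BJ)/def2-TZVP, 10.3 kcal/mol at PBE0-D3(BJ)/def2-SVP and 9.9 kcal/mol at ωB97M-V/def2-TZVP. Each of these can be set against the geometry's own level. Set against B3LYP-D3(BJ)/def2-SVP, B3LYP/6-31G(d)//B3LYP-D3(BJ)/def2-SVP moves the barrier, counted from the reactant at its lowest located minimum, by 0.2 kcal/mol: the two values count as about the same; both barriers are in electronic energy in the gas phase. Next, set against B3LYP-D3(BJ)/def2-SVP, B3LYP-D3(BJ)/def2-TZVP//B3LYP-D3(BJ)/def2-SVP moves the barrier, counted from the reactant at its lowest located minimum, by 0.4 kcal/mol: the two values count as about the same; both barriers are in electronic energy in the gas phase. And set against B3LYP-D3(BJ)/def2-SVP, PBE0-D3(BJ)/def2-SVP//B3LYP-D3(BJ)/def2-SVP moves the barrier, counted from the reactant at its lowest located minimum, by 0.8 kcal/mol: the two values count as about the same; both barriers are in electronic energy in the gas phase.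

One last round of questions on the barrier remains. On the first model, at B3LYP-D3(BJ)/def2-SVP, in electronic energy, a conductor-like polarizable continuum model of acetonitrile in place of the gas phase moves the barrier, counted from the reactant at its lowest located minimum, by 0.0 kcal/mol: the two values count as about the same. Changing the model, at B3LYP-D3(BJ)/def2-SVP, in electronic energy, the SMD (solvation model based on density) continuum model of acetonitrile in place of the gas phase moves the barrier, counted from the reactant at its lowest located minimum, by 0.5 kcal/mol: the two values count as about the same. Turning to the second solvent, at B3LYP-D3(BJ)/def2-SVP, in electronic energy, a conductor-like polarizable continuum model of toluene in place of the gas phase moves the barrier, counted from the reactant at its lowest located minimum, by 0.0 kcal/mol: the two values count as about the same. With its other model, at B3LYP-D3(BJ)/def2-SVP, in electronic energy, the SMD (solvation model based on density) continuum model of toluene in place of the gas phase moves the barrier, counted from the reactant at its lowest located minimum, by 0.3 kcal/mol: the two values count as about the same.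

That leaves the end of the path, the ring `CC1=C(c2ccc(Br)cc2)N(C)CC1`. The step has a -46.3 kcal/mol reaction energy between the minima at the two ends of the path, in electronic energy at B3LYP-D3(BJ)/def2-SVP in the gas phase. The same step shows a -52.3 kcal/mol reaction energy between the minima at the two ends of the path, in electronic energy at ωB97M-V/def2-TZVP//B3LYP-D3(BJ)/def2-SVP in the gas phase.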